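In the reaction `C[Si](C)(C)C[C@H:7]1[CH:3]=[CH:6][CH2:1][S@:8](=O)[O:2]1>>C[Si](C)(C)C/[CH:7]=[CH:3]/[CH:6]=[CH2:1].O=[S:8]=[O:2]`, a trimethylsilylmethyl group sits on C7, which also carries one hydrogen and is bonded to the ring oxygen O2, while S8 bears a further oxygen outside the ring and is bonded to the methylene carbon C1. The step drawn here, read from left to right, is a retro-hetero-Diels-Alder loss of sulfur dioxide from a sultine to a diene. The reactant `C[Si](C)(C)C[C@H:7]1[CH:3]=[CH:6][CH2:1][S@:8](=O)[O:2]1` is a ring of six atoms, running C7, C3, C6, C1, S8, O2, with one carbon-carbon double bond, between C3 and C6. Both C7 and S8 are stereocentres. The product side holds two molecules: the open-chain diene `[CH2:1]=[CH:6]/[CH:3]=[CH:7]/C[Si](C)(C)C` and sulfur dioxide `O=[S:8]=[O:2]`. The ring opens at two places: C1-S8 breaks and C7-O2 breaks. Within the carbon chain, C3-C7 rises to a double bond, C1-C6 rises to a double bond, and C6-C3 drops to a single bond. At sulfur, O2-S8 rises to a double bond, and S8 then carries two doubly bonded oxygens. C1 is the methylene end of the diene, and C7 is its other end, bearing the trimethylsilylmethyl group. The new C3-C7 double bond is drawn trans. Electronic energies in the gas phase are used throughout; a reaction energy is the difference between the separate, relaxed molecules of the two sides; the geometries come from B3LYP-D3(BJ)/def2-SVP and stay the same at both levels. From B3LYP-D3(BJ)/def2-SVP to B3LYP-D3(BJ)/def2-TZVP this step's reaction energy goes from 14.4 kcal/mol to 2.9 kcal/mol; that is a shift of -11.5 kcal/mol. Within the class, over 326 counted steps, the same change of level shifts the reaction energy by -10.8 kcal/mol in the median, by -11.6 kcal/mol to -10.1 kcal/mol in eight of ten; this step is among those counted and lies inside that span. Given a further step of the class, take 10.8 kcal/mol off the value at B3LYP-D3(BJ)/def2-SVP, and the result estimates its reaction energy at B3LYP-D3(BJ)/def2-TZVP; the margin is 0.8 kcal/mol, as far as that span reaches from the median; such a margin covers the move from one level to the other and says nothing of the error left at the second. This step by the rule: 14.4 kcal/mol less 10.8 kcal/mol comes to 3.6 kcal/mol; the value computed at B3LYP-D3(BJ)/def2-TZVP is 2.9 kcal/mol, 0.7 kcal/mol away, inside the margin.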